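In `CC(=O)[C@H:7]1[C:8](=O)[O:3][C:4]1=C(C)C>>CC(=O)[CH:7]=[C:8]=O.CC(C)=[C:4]=[O:3]`, the bonds that have to break are C7-C4 and C8-O3. As drawn, from left to right, this step is a [2+2] cycloreversion of a 4-alkylidene beta-lactone to two ketenes. The reactant `CC(=O)[C@H:7]1[C:8](=O)[O:3][C:4]1=C(C)C` is a four-membered ring of C7, C8, O3 and C4. C8 is the lactone carbonyl carbon: it carries a doubly bonded oxygen outside the ring and is joined to the ring oxygen O3. C4, the other neighbour of O3, carries a double bond out of the ring to a carbon with two methyl groups. C7 is the one ring atom with a hydrogen, and it also bears an acetyl group. On the product side stand two separate molecules. With C7-C4 gone, C7 and C8 make up acetylketene, `CC(=O)[CH:7]=[C:8]=O`: C7-C8 rises to a double bond, C7 is the ketene end with the hydrogen and the acetyl group, and C8 is the central ketene carbon with its oxygen. With C8-O3 gone, O3 and C4 make up dimethylketene, `CC(C)=[C:4]=[O:3]`: O3-C4 rises to a double bond, and C4 is the central ketene carbon, between O3 and the carbon with the two methyl groups. The stereocentre at C7 is absent from acetylketene. The energies are electronic, in the gas phase; both levels are run on one set of geometries, from B3LYP-D3(BJ)/def2-SVP; reaction energies are differences between the separate, relaxed molecules of the two sides. This step's reaction energy is 24.5 kcal/mol at M06-2X/def2-TZVP and 26.3 kcal/mol at ωB97M-V/def2-TZVP, a shift of +1.8 kcal/mol. Over 54 counted steps of this class, shifts run from +0.9 kcal/mol to +2.4 kcal/mol in eight cases of ten, with a median of +1.3 kcal/mol; among those counted, this step lies inside that span. As to a further step of the class, add 1.3 kcal/mol to the value at M06-2X/def2-TZVP, and the result estimates its reaction energy at ωB97M-V/def2-TZVP, give or take 1.1 kcal/mol, that span's farthest reach from its median; the margin is on the shift between the two levels alone, not on how accurate either level is. Worked on this step, 24.5 kcal/mol plus 1.3 kcal/mol makes 25.8 kcal/mol; the value computed at ωB97M-V/def2-TZVP is 26.3 kcal/mol, 0.5 kcal/mol away, inside the margin.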